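`C[N+:2](=[CH2:7])[N-:6]C(=O)C(F)(F)F.CCOC[C:8]#[CH:5]>>CCOC[C:8]1=[CH:5][N:6](C(=O)C(F)(F)F)[N:2](C)[CH2:7]1`

`COC(=O)[N-:6][N+:2](C)=[CH2:7].CCOC[C:8]#[CH:5]>>CCOC[C:8]1=[CH:5][N:6](C(=O)OC)[N:2](C)[CH2:7]1`

Taken from left to right as drawn, each of the two reactions is a 1,3-dipolar cycloaddition of an azomethine imine to an alkyne.

The single change between the two structures is one group on the carbonyl carbon: the trifluoromethyl member carries a trifluoromethyl group there, the methoxy member a methoxy group. The left-hand side of each reaction holds two molecules. One is the azomethine imine, in which N2 bears a methyl group and a formal positive charge and is double-bonded to the methylene carbon C7, while N6, bonded to N2, bears a formal negative charge and the acyl group. The other, common to both reactions, is a terminal alkyne with the triple bond C8-C5, in which C5 bears hydrogen and C8 the ethoxymethyl chain. The right-hand side of each reaction is one neutral molecule with a five-membered ring that holds two neighbouring nitrogen atoms and one carbon-carbon double bond. In both members, C7-C8 forms and N6-C5 forms. C7-N2 drops to a single bond, and C8-C5 is a double bond on the right-hand side. No bond breaks, and the formal charges on N2 and N6 are gone. The varied group has one place on both sides of each reaction: it is bonded to the carbonyl carbon, and that carbon stands between it and N6, the atom that takes up the new bond to C5.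

Structures are not part of the comparison: reactants and products are those optimised at B3LYP-D3(BJ)/def2-SVP for both levels; which member has the lower, that is the more negative, reaction energy is said only for differences above 1.0 kcal/mol; neither the kind of energy nor the medium changes: each number is an electronic reaction energy in the gas phase; right-hand side less left-hand side, taken between the separate, relaxed molecules of the two sides: that is either member's reaction energy. At M06-2X/def2-TZVP the trifluoromethyl member shows a reaction energy of -56.4 kcal/mol, the methoxy member one of -65.0 kcal/mol: the methoxy member is lower in reaction energy by 8.6 kcal/mol. The trifluoromethyl member has a reaction energy of -59.2 kcal/mol at ωB97M-V/def2-TZVP, the methoxy member one of -68.4 kcal/mol: the methoxy member is lower in reaction energy by 9.2 kcal/mol. The methoxy member's reaction energy less the trifluoromethyl member's equals the energy of an exchange on paper, in which the methoxy member's reaction runs forwards and the trifluoromethyl member's backwards. The step from M06-2X/def2-TZVP to ωB97M-V/def2-TZVP changes the reaction energy of the trifluoromethyl member by -2.8 kcal/mol and that of the methoxy member by -3.4 kcal/mol; the difference reads -8.6 kcal/mol at M06-2X/def2-TZVP and -9.2 kcal/mol at ωB97M-V/def2-TZVP and so changes by 0.6 kcal/mol. For this class the count runs over 263 pairs, which draw on 257 reactions: by size, reaction energies shift by 3.2 kcal/mol in the median and differences change by 0.3 kcal/mol; eight in ten differences change by no more than 0.6 kcal/mol; 212 pairs can be ranked at M06-2X/def2-TZVP, and at ωB97M-V/def2-TZVP the ranking is unchanged in 202, reversed in none and lost, as too close, in 10; this pair is one of the pairs counted for the class. Given a further pair from this class, the difference at M06-2X/def2-TZVP serves as the estimate at ωB97M-V/def2-TZVP, to within 0.6 kcal/mol eight times out of ten; the lower member stays the lower in 202 of 212 pairs that can be ranked; one reaction energy alone shifts by 3.2 kcal/mol in the median, at least double the 0.3 kcal/mol of a difference; whether either level is right in itself, these counts do not say. The rule, applied to this pair, misses by 0.6 kcal/mol, within the 0.6 kcal/mol allowed; the methoxy member stays the lower member, at M06-2X/def2-TZVP and at ωB97M-V/def2-TZVP.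

How often such an estimate holds was counted on some computed cases of the class; for further cases it may hold less often.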